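How do I think through what happens when the cyclohexyl nitrile oxide meets this substrate?

Look at the drawing: `C([C@@H](C(OC(C)C)=O)C[CH:9]=[CH2:4])CC.C1CC([C:6]#[N+:8][O-:7])CCC1>>C1([C:6]2[CH2:4][C@@H:9](C[C@@H](CCC)C(=O)OC(C)C)[O:7][N:8]=2)CCCCC1`. On the substrate, C4 is a terminal methylene carbon with nothing on it but hydrogens. C9 carries one hydrogen and a methylene group, and that methylene group joins a carbon bearing a propyl chain and the isopropyl ester group. On the cyclohexyl nitrile oxide, C6 bears the cyclohexyl ring and is triply bonded to N8, and N8 bears O7, which has no other neighbour. The reaction is a cycloaddition of a nitrile oxide to a terminal alkene.

Now compare the two sides. C4-C6 and C9-O7 are the two new bonds. C4-C9 becomes a single bond, and C6-N8 drops to a double bond. The product carries a new five-membered ring. That ring holds one oxygen, one nitrogen and three carbons.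

So the questions are these. How long are C4-C6 and C9-O7 at the saddle? What becomes of N8-O7 there, a bond drawn single on both sides? Which partner gives electrons? How high is the barrier, and where does the step finish? The structures and energies come from the neural network potential OrbMol v2. The potential was trained to match ωB97M-V with def2-TZVPD. Energies and geometries both include a correction from a small network trained on like steps at the potential's target DFT level.

Take the lengths. The saddle point shows lengths of 2.20 Å for C4-C6 and 2.27 Å for C9-O7. The ring itself has C4-C6 measuring 1.51 Å at the path's end and a C9-O7 distance of 1.45 Å at the path's product end.

How much bonding do those distances at the saddle point carry? Bond orders (Wiberg) and charges were computed with GFN2-xTB. The two new bonds show C4-C6 with a bond order of 0.26 at the saddle and C9-O7 with a bond order of 0.19. Among the old bonds stand C4-C9 with a bond order of 1.69, C6-N8 with a bond order of 2.11 and N8-O7 with a bond order of 1.36.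

Which partner gives electrons, then? The substrate has given up electron density at the saddle point, and the cyclohexyl nitrile oxide has taken up electron density at the saddle point.

That leaves the energy. The scale is gas-phase electronic energy, from the separate molecules. The computation returns a barrier that comes to 13.0 kcal/mol. For the finish of the step, it has a reaction energy of -50.4 kcal/mol between the separated, relaxed molecules of the two sides. One initial conformer lies behind the barrier.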